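`C[Si](C)(C)[N:5]=[N+:7]=[N-:6].N#C[CH:9]=[CH2:1]`

Which bonds between N5, N6, C1 and C9 have to be made, and which broken, in `C[Si](C)(C)[N:5]=[N+:7]=[N-:6].N#C[CH:9]=[CH2:1]>>C[Si](C)(C)[N:5]1[N:7]=[N:6][CH2:1][C@H:9]1C#N`?

As drawn, from left to right, this step is a 1,3-dipolar cycloaddition of an azide to an alkene.

What are the two molecules on the left? `C[Si](C)(C)[N:5]=[N+:7]=[N-:6]` is trimethylsilyl azide: a silicon atom with three methyl groups holds the nitrogen chain N5, N7, N6 at N5, with a formal positive charge on N7 in the middle and a formal negative charge on N6 at the end. `[CH2:1]=[CH:9]C#N` is acrylonitrile, with a double bond C9-C1: C1 is a methylene end, and C9 carries one hydrogen and the cyano group.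

What is new on the right? In the product `C[Si](C)(C)[N:5]1[N:7]=[N:6][CH2:1][C@H:9]1C#N`, N5-C9 forms and N6-C1 forms, and these two new bonds close a ring of five atoms: N5, N7, N6, C1, C9.

What is lost? No atom leaves its partner. C9-C1 drops to a single bond, and N5-N7 drops to a single bond. The formal charges on N7 and N6 are gone from the drawing, and the one double bond of the ring lies between N7 and N6.

What sits at the new ring atoms? N5 bears the trimethylsilyl group. C9 bears the cyano group and one hydrogen, and is drawn with one defined configuration. C1 is a methylene group between N6 and C9.

Only the level of the energy changes: the geometries are those of B3LYP-D3(BJ)/def2-SVP; electronic energies in the gas phase are used throughout; by reaction energy is meant the difference between the separate, relaxed molecules of the two sides. This step's reaction energy is -18.3 kcal/mol at M06-2X/def2-TZVP and -21.5 kcal/mol at ωB97M-V/def2-TZVP: the reaction energy shifts by -3.2 kcal/mol. Over 636 counted steps of this class, the median shift is -3.4 kcal/mol, with eight of ten between -4.0 kcal/mol and -2.8 kcal/mol; among those counted, this step lies inside that span. For a further step in this class, the reaction energy at ωB97M-V/def2-TZVP is estimated as the one at M06-2X/def2-TZVP less 3.4 kcal/mol, usually to within 0.6 kcal/mol, as far as that span reaches from the median; the margin is on the shift between the two levels alone, not on how accurate either level is. This step by the rule: -18.3 kcal/mol less 3.4 kcal/mol comes to -21.7 kcal/mol, where ωB97M-V/def2-TZVP gives -21.5 kcal/mol; 0.2 kcal/mol apart, inside the margin.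

How often such an estimate holds was counted on some computed cases of the class; for further cases it may hold less often.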